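Student: If I draw these two molecules side by side, how do I follow the ring closure along its path, and where does the top of the climb lie?

Start with what the drawings show. One partner is `C/[N+:7]([CH2-:6])=[CH:5]\C#N`. Its nitrogen N7 carries a formal positive charge and a methyl group, and it sits between two carbons. C6 is a methylene end with a formal negative charge. C5 bears one hydrogen and a cyano group. The other partner is `C[C:8]#[C:4]C(F)(F)F`, an alkyne whose two triple-bonded carbons differ in what they carry: C8 has a methyl group, C4 has a trifluoromethyl group.

Now look at the product, `C[N:7]1[CH2:6][C:8](C)=[C:4](C(F)(F)F)[C@H:5]1C#N`. It is a five-membered ring. C5-C4 forms, which joins the carbon with the cyano group to the carbon with the trifluoromethyl group. C6-C8 forms, which joins the methylene end to the carbon with the methyl group. In the drawing the triple bond of the alkyne has become a double bond inside the ring, the N7-C5 double bond has become a single bond, and the formal charges are gone.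

That leaves the questions which the drawings cannot answer. How long are the two new bonds at the top of the climb? Where on the path is that top? How high is it? Do the bond changes come in one stage or in several?

Two conventions are needed before any number. For the bonds, the bond orders are of Wiberg's kind, in the IAO basis and the charges are IAO charges. For the energies, barriers are counted from the complex of the two partners; unless something else is named they are given in electronic energy, in the gas phase, at B3LYP-D3(BJ)/def2-SVP.

Walk along the path from the reactant end and watch the two carbon-carbon distances across the gap between the partners. In the calculation, at 29% of the stretch of the path in which the bonds change the electronic energy at B3LYP-D3(BJ)/def2-SVP in the gas phase is 4.1 kcal/mol above the complex of the two partners, with C5-C4 at 2.50 Å (bond order 0.17), C6-C8 at 2.45 Å (0.21). As for the saddle point, the transition state lies at 29% of the stretch of the path in which the bonds change, and judged by how far the bond changes have come, the transition state is early. You also asked yourself, I hope, how the two new bonds compare there: at the transition state, C6-C8 and C5-C4 are about equally far along.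

Next comes the question of height. For this step the calculation gives a barrier of 4.1 kcal/mol in electronic energy above the complex of the two partners at B3LYP-D3(BJ)/def2-SVP in the gas phase. A single-point energy on the same geometries yields a barrier of 4.6 kcal/mol in electronic energy above the complex of the two partners at ωB97M-V/def2-TZVP//B3LYP-D3(BJ)/def2-SVP in the gas phase.

On the question of stages, along the path the bonds change in one stage.

Now go on toward the product end. Keep your eye on the same two distances and their bond orders, and on the energy. Further on, at 74% of the stretch of the path in which the bonds change the electronic energy at B3LYP-D3(BJ)/def2-SVP in the gas phase is 23.0 kcal/mol below the complex of the two partners, with C5-C4 at 2.02 Å (bond order 0.67), C6-C8 at 1.76 Å (0.83).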